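`COC(=O)c1ccc([C@@H:7]([F:1])[CH2:4][SiH3:9])cc1>>COC(=O)c1ccc([CH:7]=[CH2:4])cc1.[F:1][SiH3:9]`

`CC(C)(C)[C@@H:7]([F:1])[CH2:4][SiH3:9]>>CC(C)(C)[CH:7]=[CH2:4].[F:1][SiH3:9]`

Taken from left to right as drawn, each of the two reactions is a four-centre beta-elimination of a 2-substituted ethylsilane.

Both reactions have the same reacting atoms. On the left-hand side of each stands one molecule, a two-carbon chain in which C7 bears F1 and a hydrogen, while C4 bears the silyl group through Si9. On the right-hand side of each stand two molecules: an alkene and fluorosilane. The right-hand side has the bond Si9-F1, which the left-hand side lacks. The bonds Si9-C4 and C7-F1 are gone. C4-C7 rises to a double bond. C7, a stereocentre on the left-hand side, is an alkene carbon on the right-hand side, and C4 is a methylene end there.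

The one changed group stands on C7, an atom whose bonds change. In the 4-(methoxycarbonyl)phenyl member it is a benzene ring joined to C7 through one ring carbon, with the methoxycarbonyl group on the opposite ring carbon, further off from the reacting atoms. In the tert-butyl member it is a quaternary carbon bearing three methyl groups. On the left-hand side, this group shares C7 with F1 and stands next to C4. On the right-hand side, it stands on the alkene, at C7, and fluorosilane holds no part of it.

For both members the reaction energy is taken between the separate, relaxed molecules of the two sides, right-hand side less left-hand side; a difference of 1.0 kcal/mol or less is too close to call; above that, the lower reaction energy is the more negative or less positive one; structures are not part of the comparison: reactants and products are those of B3LYP-D3(BJ)/def2-SVP, and so are the harmonic frequencies; neither the level nor the medium changes: each number is a reaction energy at B3LYP-D3(BJ)/def2-SVP in the gas phase; free energy is meant at 298.15 K, with each molecule as an ideal gas at 1 atm; where one molecule becomes two, vibration is traded for the free motion of a further molecule, and the entropy so gained puts the reaction energy in free energy below the electronic one.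

In electronic energy, -9.7 kcal/mol is computed as the reaction energy of the 4-(methoxycarbonyl)phenyl member, -4.8 kcal/mol as that of the tert-butyl member, so that the 4-(methoxycarbonyl)phenyl member lies 4.9 kcal/mol lower.

The 4-(methoxycarbonyl)phenyl member has a reaction energy of -22.9 kcal/mol in free energy, the tert-butyl member one of -18.2 kcal/mol; the difference comes to 4.7 kcal/mol, and the lower value belongs to the 4-(methoxycarbonyl)phenyl member.

On paper, the tert-butyl member's reaction forwards and the 4-(methoxycarbonyl)phenyl member's backwards add up to an exchange, whose energy is the tert-butyl member's reaction energy less the 4-(methoxycarbonyl)phenyl member's.

The 4-(methoxycarbonyl)phenyl member's reaction energy shifts by -13.2 kcal/mol between electronic energy and free energy; the tert-butyl member's shifts by -13.4 kcal/mol: the difference goes from +4.9 kcal/mol to +4.7 kcal/mol, a change of 0.2 kcal/mol.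

For 117 counted pairs from 103 reactions of the class, a pair's difference changes by a median of 0.3 kcal/mol, against 13.4 kcal/mol for a reaction energy alone, both as sizes; in eight pairs out of ten the change is 0.6 kcal/mol or less; of 78 pairs with a lower member in electronic energy, that member is still the lower in free energy in 74, the other one in none, and the call is too close in 4; this pair was itself counted for the class.

On a further pair from this class, take the difference as it stands in electronic energy and use that value in free energy: eight pairs out of ten stay within 0.6 kcal/mol; in 74 of the 78 ranked pairs the lower member stays the same; a difference changes by 0.3 kcal/mol in the median, a reaction energy on its own shifts by 13.4 kcal/mol: at least twice as much; what is measured is the change of the kind of energy, not the error of the harmonic treatment.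

Carried over unchanged, this pair's difference would be off by 0.2 kcal/mol, within the 0.6 kcal/mol allowed; the ranking is the same both times: the 4-(methoxycarbonyl)phenyl member lies lower in electronic energy and in free energy.

How often such an estimate holds was counted on some computed cases of the class; for further cases it may hold less often.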